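The forecaster could see the drawn structures, the bonds that change, the level of theory and the medium; no computed energy, length or bond order was available to it. The reactant `COc1ccc([C:2]2=[CH:6][CH2:4][S:5](=O)(=O)[CH2:3]2)cc1` is a five-membered cyclic sulfone with one ring double bond. C2 carries a para-methoxyphenyl group, and the sulfur atom S5 is joined to the two methylene carbons C3 and C4. On the product side stand the open-chain diene `COc1ccc([C:2]([CH:6]=[CH2:4])=[CH2:3])cc1` and sulfur dioxide, `O=[S:5]=O`. Reading the two sides against each other, C4-S5 breaks and C3-S5 breaks. C4-C6 rises to a double bond, C2-C3 rises to a double bond, and C6-C2 drops to a single bond.

The forecaster reasoned that the barrier would depend on how much stretching of the two carbon-sulfur bonds must be paid for before the developing diene and the departing sulfur dioxide return the cost. It reasoned that a bare ring of this type would need a considerable push, and that the aryl group on C2 should reduce this somewhat through conjugation with the forming diene and donation from its methoxy group. Entropy was expected to help little while the fragments remain bound to each other. For the geometry, the forecaster thought that both carbon-sulfur bonds should lengthen clearly beyond their starting values. It reasoned that the aryl group would stabilise the incipient double bond next to C2, so that C3-S5 should be the more stretched of the two. The forecaster pictured the carbon-sulfur bonds as about midway in their breaking and the diene as partly formed, so it expected a central transition state.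

The geometry comes first. The ring begins with C4-S5 measuring 1.84 Å at the reactant end of the path and C3-S5 measuring 1.83 Å. At the saddle point the optimised structure has C4-S5 measuring 2.48 Å at the transition state. The forecast of 2.32 Å for C4-S5 was 0.16 Å too short. The other carbon-sulfur bond appears as C3-S5 measuring 2.09 Å. On this second length, the forecast of 2.40 Å for C3-S5 was 0.31 Å too long.

The electronic description needs a convention: the charges are IAO charges and the bond orders are of Wiberg's kind, in the IAO basis, at B3LYP-D3(BJ)/def2-SVP. In these terms the bond order of C4-S5 at the transition state, 0.27, is smaller than that of C3-S5, 0.49. Expressed as progress, C4-S5 has covered 64% of the way to its product bond order at the transition state, whereas C3-S5 has covered 37% of the way to its product bond order. The carbon skeleton shows C4-C6 with a bond order of 1.46, C2-C3 with a bond order of 1.25 and C6-C2 with a bond order of 1.42. The sequence along the path is also available: along the path C4-S5 changes before C3-S5, and along the path the bonds change in one stage. The unevenness of the bond changes is condensed into a synchronicity of 0.74 at the transition state. Sulfur carries a charge of 1.92 e on S5 at the reactant end of the path and a charge of 1.53 e on S5 at the transition state. For the two sulfur bonds as a pair, on average the two breaking bonds stand at 51% of their change in bond order. As to the position of the saddle point, the blind forecast that the transition state would be central holds: this is a central transition state.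

Energies remain, and their convention is this: barriers are counted from the reactant at its lowest located minimum; unless something else is named they are given in free energy (harmonic, 1 atm), in the gas phase, at ωB97M-V/def2-TZVP//B3LYP-D3(BJ)/def2-SVP. The balance of the whole step is a reaction energy in free energy (harmonic, 1 atm) between the separate, relaxed molecules of the two sides at ωB97M-V/def2-TZVP//B3LYP-D3(BJ)/def2-SVP in the gas phase that comes to 3.1 kcal/mol. A continuum of toluene was tried on the barrier: going from the gas phase to the SMD (solvation model based on density) continuum model of toluene at B3LYP-D3(BJ)/def2-SVP, in electronic energy, moves the barrier, counted from the reactant at its lowest located minimum, by 0.9 kcal/mol, which counts as about the same. For acetonitrile, going from the gas phase to the SMD (solvation model based on density) continuum model of acetonitrile at B3LYP-D3(BJ)/def2-SVP, in electronic energy, raises the barrier, counted from the reactant at its lowest located minimum, by 1.5 kcal/mol. The choice of functional can be followed on fixed geometries: keeping the structures of the saddle point and of the minima on both sides as B3LYP-D3(BJ)/def2-SVP gave them, the barrier in free energy (harmonic, 1 atm) above the reactant at its lowest located minimum in the gas phase is 17.9 kcal/mol at B3LYP-D3(BJ)/def2-SVP, 28.2 kcal/mol at M06-2X/6-31G(d), 25.2 kcal/mol at PBE0-D3(BJ)/def2-SVP, 27.0 kcal/mol at ωB97X-D/6-311+G(d,p) and 32.0 kcal/mol at ωB97M-V/def2-TZVP. The blind forecast of 31.0 kcal/mol for the barrier in free energy (harmonic, 1 atm) above the reactant at its lowest located minimum at ωB97M-V/def2-TZVP//B3LYP-D3(BJ)/def2-SVP in the gas phase was 1.0 kcal/mol too low, which counts as a hit.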